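`[Rh+2:5]<-1<-2<-3<-4(<-[n:7]5c(nccc5-c5[cH:3]cc(o5)C)[NH:1]c5cccc(c5)OC)([O:2]C(C)=[O:4])<-[cH]5[cH]1[cH]4[cH-]3[cH]52`

On both sides of the step the metal Rh5 keeps N7 of the pyrimidine ring and O2, and the furan ring with its methyl group stays joined to the pyrimidine ring. The amino nitrogen on that ring still carries H1 and a methoxyphenyl group.

`[Rh+2:5]<-1<-2<-3<-4(<-[n:7]5c(nccc5-c5[cH:3]cc(o5)C)[NH:1]c5cccc(c5)OC)([O:2]C(C)=[O:4])<-[cH]5[cH]1[cH]4[cH-]3[cH]52>>[Rh+2:5]<-1<-2<-3<-4<-5(<-[cH]6[cH]5[cH-]2[cH]4[cH]63)([c:3]2cc(oc2-c2ccnc([NH:1]c3cc(OC)ccc3)[n:7]21)C)<-[O:2]=C([OH:4])C`

The step is a carbon-hydrogen cleavage at rhodium in which a bound carboxylate takes the hydrogen. As drawn, Rh5-C3 and H3-O4 form, and C3-H3 breaks. A neural network potential named OrbMol v2 produced energies and structures. In the starting complex Rh5 carries cyclopentadienyl and acetate. C3 sits on the furan ring, beside the carbon joined to the pyrimidine ring, and H3 is its hydrogen. O2 is the acetate oxygen on the metal, and O4 is its partner, free of the metal. In the final drawing a metallacycle runs from Rh5 through C3, the furan ring and the pyrimidine ring to N7, and acetic acid hangs on the metal through O2.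

Does C3 already lie near the metal before any drawn bond changes? At the start C3 touches Rh5, although the drawing gives no bond. Does the barrier contain the opening of the chelate? Opening the carboxylate chelate comes before this step and is not in the barrier. What charge does the whole complex carry, and is a partner ion present? The complex holds a single positive charge, with no counterion.

How far has H3 travelled between C3 and O4? C3-H3 is 1.08 Å in the starting form and 1.30 Å at the top of the barrier; H3-O4 is 1.34 Å at the top of the barrier and 0.98 Å in the final form. Does it travel in a line between them? The angle C3-H3-O4 measures 171° at the top of the barrier. How far has C3 come toward the metal? Rh5-C3 stands at 2.18 Å at the top of the barrier, against 2.46 Å in the starting form and 2.02 Å in the final form. Does O2 loosen its hold as acetate becomes acetic acid? Rh5-O2 goes from 2.04 Å in the starting form to 2.08 Å at the top of the barrier and to 2.14 Å in the final form. What angle do O2 and C3 make at the metal? The angle O2-Rh5-C3 measures 99° at the top of the barrier. Does the amino hydrogen H1 stay near O2 along the way? At the top of the barrier the contact H1···O2 reads 2.1 Å; it is 2.1 Å in the starting form and 2.6 Å in the final form.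

OrbMol v2 was fitted to ωB97M-V/def2-TZVPD; a small network trained at that level on similar steps corrected the electronic energies. Zero-point energy is missing from the electronic energies, and a hydrogen moves in this step. Values are gas-phase electronic energy, counted from the starting minimum. The path crosses a saddle point 8.8 kcal/mol above the start. The path was followed from one starting conformer. The end lies 8.4 kcal/mol below the start. The metallacycle and its acetic acid face a return barrier of 17.2 kcal/mol.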